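Notes on this step, straight from the drawing: `O=C1CC[N+:7](=[CH2:6])[N-:3]1.C[C:1](C)=[CH2:2]>>C[C:1]1(C)[N:3]2C(=O)CC[N:7]2[CH2:6][CH2:2]1`. In the ring on the left, N3 carries the formal negative charge and sits next to the carbonyl carbon. N7 carries the formal positive charge and is doubled to the methylene carbon C6. In the alkene, C1 bears two methyl groups and C2 is a bare methylene end. The step drawn here, read from left to right, is a 1,3-dipolar cycloaddition of an azomethine imine to an alkene. Partner A is `[CH2:6]=[N+:7]1CCC(=O)[N-:3]1`, which bears N3, C6 and N7, and partner B is `[CH2:2]=[C:1](C)C`, which bears C1 and C2.

Two bonds form: C6-C2 and N3-C1. C6-N7 drops to a single bond, and C2-C1 drops to a single bond.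

From the structures one would expect C6 to be the electrophilic end of partner A, since it is doubled to the cationic N7. N3 should be the nucleophilic end, with its lone pair tempered by the carbonyl next door. The forecaster reasoned that C2 would be the nucleophilic end of partner B, because attack there would put developing positive character on C1 with its two methyl groups. The forecaster concluded that the transition state should be markedly asynchronous, with C6-C2 ahead of N3-C1. The two methyl groups on C1 and the acylated N3 should hold N3-C1 back further. For the climb, the forecaster judged that the polar matching would help, but it reasoned that the methyl groups on C1 and the lost conjugation with the carbonyl would push the other way.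

Now the saddle point. The optimised structure has lengths of 2.12 Å for C6-C2 and 2.42 Å for N3-C1 at the transition state. The forecast of 2.15 Å for C6-C2 was 0.03 Å too long, which counts as a hit. The forecast of 2.45 Å for N3-C1 was 0.03 Å too long, which counts as a hit. For scale, the product has C6-C2 measuring 1.53 Å at the product end of the path and N3-C1 measuring 1.47 Å.

How far has each bond come? By bond order is meant the Wiberg bond order in the IAO basis, by charge the IAO charge, at B3LYP-D3(BJ)/def2-SVP. The saddle point has C6-C2 with a bond order of 0.43 at the transition state and N3-C1 with a bond order of 0.22. C6-C2 has made 42% of its change in bond order, and N3-C1 has made 23% of its change in bond order. The blind forecast that C6-C2 would be further along than N3-C1 at the transition state holds: C6-C2 is further along than N3-C1 at the transition state. Of the two drawn double bonds we have C6-N7 with a bond order of 1.36 at the transition state and C2-C1 with a bond order of 1.49. On average the two forming bonds stand at 33% of their change in bond order, and this is an early transition state. Along the path the bonds change in one stage.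

Which partner gives electrons? Partner B has given up 0.08 e of charge at the transition state, and partner A has taken up 0.08 e of charge at the transition state.

Energies next. Energies are given in electronic energy at ωB97M-V/def2-TZVP//B3LYP-D3(BJ)/def2-SVP in the gas phase and a barrier is counted from the complex of the two partners, unless something else is named. For the climb, the calculation gives a barrier that comes to 16.4 kcal/mol in electronic energy above the complex of the two partners at ωB97M-V/def2-TZVP//B3LYP-D3(BJ)/def2-SVP in the gas phase. The blind forecast of 20.0 kcal/mol for the barrier in electronic energy above the complex of the two partners at ωB97M-V/def2-TZVP//B3LYP-D3(BJ)/def2-SVP in the gas phase was 3.6 kcal/mol too high.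

What does it cost to bend each partner into shape? The electronic distortion energy of partner B at B3LYP-D3(BJ)/def2-SVP in the gas phase, 9.1 kcal/mol, is smaller than that of partner A, 14.1 kcal/mol. The reply to those costs is an electronic interaction energy of -20.1 kcal/mol between the two distorted partners at the transition state at B3LYP-D3(BJ)/def2-SVP in the gas phase. The 14.1 kcal/mol of electronic energy to distort partner A, the 9.1 kcal/mol of electronic energy to distort partner B and the electronic interaction energy of -20.1 kcal/mol between them add up to the barrier of 3.1 kcal/mol in electronic energy above the separated molecules at B3LYP-D3(BJ)/def2-SVP in the gas phase.

Where does the step end? The path closes with a reaction energy of -38.9 kcal/mol in electronic energy between the minima at the two ends of the path at ωB97M-V/def2-TZVP//B3LYP-D3(BJ)/def2-SVP in the gas phase.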